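Reading this as a synthetic chemist, I begin with the drawing: `c1(cc([c:5]c(c1O)OC[CH:3]=[CH2:7])-c1ccnc(-c2ccccc2)n1)[N+]([O-])=O>>O=[N+](c1c(O)c2[c:5](c(-c3nc(ncc3)-c3ccccc3)c1)[C@@H:3]([CH2:7])CO2)[O-]`. In the reactant, C5 is a carbon of the benzene ring that carries no substituent and holds the unpaired electron. One neighbour of C5 bears the pyrimidine ring with its phenyl group. The other neighbour bears the ether oxygen of the allyl group. Further round the ring sit a hydroxyl group and a nitro group. From the ether oxygen, a methylene group leads to C3, the inner carbon of the double bond, and C7 is the outer carbon of that double bond.

In kind, the step is an attack of an aryl radical on an allyl group that makes a five-membered ring. C3-C5 forms, and C7-C3 becomes a single bond. In the product, the unpaired electron sits on C7, a methylene end hanging from the new ring.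

How far apart are C3 and C5 at the transition state? How much has the double bond stretched there? The computation finds a C3-C5 separation of 2.30 Å at the saddle point, beside C7-C3 measuring 1.35 Å in the transition state. For comparison, the reactant side has a C7-C3 length of 1.32 Å at the path's reactant end. The other side of the step has C3-C5 measuring 1.52 Å at the path's end and C7-C3 measuring 1.49 Å at the product end.

Now for the energies: the measure is gas-phase electronic energy, from the minimum on the reactant side. Behind the energies and structures stands OrbMol v2, a neural network potential. How high is the climb for this ring closure? The computation shows a barrier of 3.5 kcal/mol. And where does the step finish? The computed answer is a reaction energy of -30.9 kcal/mol between the path's two minima. The barrier comes from one initial conformer. The potential stands in for ωB97M-V/def2-TZVPD.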